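`O=c1o[cH:7][c:1](-c2ccccc2)[cH:6][cH:2]1.CS[C:4]#[CH:3]`

Notes to self, pyrone plus alkyne. In the pyrone, C7 sits next to the ring oxygen and C2 next to the ring carbonyl carbon. C1 carries the phenyl group and is bonded to C7. C6 lies between C1 and C2 and carries only hydrogen. On the alkyne, C4 bears the methylthio group and C3 bears hydrogen.

The step as drawn: `O=c1o[cH:7][c:1](-c2ccccc2)[cH:6][cH:2]1.CS[C:4]#[CH:3]>>CS[C:4]1=[CH:3][C@@H:7]2OC(=O)[C@H:2]1[CH:6]=[C:1]2c1ccccc1`.

As drawn, from left to right, this step is a Diels-Alder reaction of a 2-pyrone with an alkyne.

Two bonds form, C2-C4 and C7-C3. C6-C1 rises to a double bond, while C2-C6 and C1-C7 drop to single bonds. C4-C3 drops to a double bond.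

The forecaster pictured the pyrone as an electron-poor diene that would lose cyclic delocalization on the way up. It reasoned that the barrier should therefore exceed those of simple open dienes. The forecaster argued that sulfur would push density toward C3 and that C3 should pair with the electrophilic C7. It reasoned that this polarity match should help somewhat, but that alkynes would still be sluggish partners. For the overall energy, the forecaster reasoned that two new carbon-carbon bonds should outweigh the lost pi bonds. It expected the lost delocalization and the new bicyclic framework to pay back part of that, leaving the step clearly downhill.

Now the height of the climb. One convention for these notes: unless something else is named, an energy here is an electronic energy at ωB97M-V/def2-TZVP on geometries from B3LYP-D3(BJ)/def2-SVP in the gas phase, and a barrier is counted from the separated molecules. Counted that way, the calculation gives a barrier in electronic energy above the separated molecules at ωB97M-V/def2-TZVP//B3LYP-D3(BJ)/def2-SVP in the gas phase that comes to 22.3 kcal/mol. The blind forecast of 26.0 kcal/mol for the barrier in electronic energy above the separated molecules at ωB97M-V/def2-TZVP//B3LYP-D3(BJ)/def2-SVP in the gas phase lies 3.7 kcal/mol over the calculated value.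

Zero-point energy is the first correction, with a barrier in electronic energy with zero-point energy above the separated molecules at ωB97M-V/def2-TZVP//B3LYP-D3(BJ)/def2-SVP in the gas phase that comes to 22.9 kcal/mol. Enthalpy comes next, with a barrier in enthalpy above the separated molecules at ωB97M-V/def2-TZVP//B3LYP-D3(BJ)/def2-SVP in the gas phase that comes to 22.7 kcal/mol.

The free energy of activation is the free-energy difference between the saddle point and the starting state, the quantity that enters a rate constant.

Free energy enters here as a barrier in free energy (harmonic, 1 atm) above the separated molecules at ωB97M-V/def2-TZVP//B3LYP-D3(BJ)/def2-SVP in the gas phase that comes to 35.0 kcal/mol. The low-mode treatment brings a barrier in free energy (low modes after Grimme, 1 atm) above the separated molecules at ωB97M-V/def2-TZVP//B3LYP-D3(BJ)/def2-SVP in the gas phase that comes to 36.2 kcal/mol. With the standard state switched, the harmonic treatment stands at a barrier in free energy (harmonic, 1 M) above the separated molecules at ωB97M-V/def2-TZVP//B3LYP-D3(BJ)/def2-SVP in the gas phase that comes to 33.1 kcal/mol. The low-mode treatment on that same standard state comes out as a barrier in free energy (low modes after Grimme, 1 M) above the separated molecules at ωB97M-V/def2-TZVP//B3LYP-D3(BJ)/def2-SVP in the gas phase that comes to 34.3 kcal/mol.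

So far everything counts from the separated molecules. The other zero is the complex at the reactant end of the path. From there the climb is a barrier in electronic energy above the complex of the two partners at ωB97M-V/def2-TZVP//B3LYP-D3(BJ)/def2-SVP in the gas phase that comes to 28.4 kcal/mol. The same zero also carries a barrier in free energy (harmonic, 1 M) above the complex of the two partners at ωB97M-V/def2-TZVP//B3LYP-D3(BJ)/def2-SVP in the gas phase that comes to 31.0 kcal/mol. Counted from the complex of the two partners the barrier in electronic energy at B3LYP-D3(BJ)/def2-SVP in the gas phase is 8.4 kcal/mol higher than counted from the separated molecules. One caution: in a basis of this size each partner borrows the other's basis functions once the two are close, which lowers the complex and the transition state by a few kcal/mol against the separated molecules (basis-set superposition).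

That leaves where the step leads. The path closes with a reaction energy of -37.3 kcal/mol in electronic energy between the minima at the two ends of the path at ωB97M-V/def2-TZVP//B3LYP-D3(BJ)/def2-SVP in the gas phase. The geometry level gives a reaction energy of -33.9 kcal/mol in electronic energy between the minima at the two ends of the path at B3LYP-D3(BJ)/def2-SVP in the gas phase. The step also has a reaction energy of -43.4 kcal/mol in electronic energy between the separate, relaxed molecules of the two sides at ωB97M-V/def2-TZVP//B3LYP-D3(BJ)/def2-SVP in the gas phase. The blind forecast of -30.0 kcal/mol for the reaction energy in electronic energy between the separate, relaxed molecules of the two sides at ωB97M-V/def2-TZVP//B3LYP-D3(BJ)/def2-SVP in the gas phase lies 13.4 kcal/mol over the calculated value.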